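`CC(C)/[CH:7]=[S+:9]/[O-:6].Fc1cccc([CH:3]=[CH2:1])c1`

The question is what exchanging the cyclopropyl group on C3 for a 3-fluorophenyl group does to the barrier of this cycloaddition, and what differs at the transition state. The 3-fluorophenyl member is drawn `CC(C)/[CH:7]=[S+:9]/[O-:6].Fc1cccc([CH:3]=[CH2:1])c1>>CC(C)[C@@H:7]1[S:9][O:6][C@H:3](c2cccc(F)c2)[CH2:1]1`, and the cyclopropyl member `CC(C)/[CH:7]=[S+:9]/[O-:6].C1CC1[CH:3]=[CH2:1]>>CC(C)[C@@H:7]1[S:9][O:6][C@H:3](C2CC2)[CH2:1]1`. In both, the dipole `CC(C)/[CH:7]=[S+:9]/[O-:6]` carries an isopropyl group on C7; C7 is doubly bonded to S9, which bears O6. S9 has the formal positive charge and O6 the formal negative one. On the alkene, C3 bears the varied group and C1 is a bare methylene end. In the aryl group, the fluorine stands meta to the ring carbon attached to C3. Two bonds form, C7-C1 and O6-C3, so a five-membered ring closes through C7, S9, O6, C3 and C1. C7-S9 drops to a single bond, and C1-C3 drops to a single bond. The change sits directly on C3, an atom that gains a bond. Both transition states are endo, with the reacting atoms in a ring of five atoms.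

The forecaster reasoned that C3 would take on a mix of radical and cationic character at the transition state. An aryl ring should stabilize that character by direct conjugation and should lower the empty orbital of the alkene, and the meta fluorine was thought to change this only slightly. The forecaster judged that the cyclopropyl group would behave more like a simple alkyl group and would leave that orbital alone. The forecaster concluded that the 3-fluorophenyl member would have the lower barrier, and it guessed at the gap between the two.

Barriers are counted from the separated molecules; unless something else is named they are given in electronic energy, in the gas phase, at ωB97M-V/def2-TZVP//B3LYP-D3(BJ)/def2-SVP. On the ordering of the two members, the blind forecast that the 3-fluorophenyl member would have the lower barrier holds: the barrier in electronic energy above the separated molecules at ωB97M-V/def2-TZVP//B3LYP-D3(BJ)/def2-SVP in the gas phase for the cyclopropyl member, 20.1 kcal/mol, is higher than that for the 3-fluorophenyl member, 15.7 kcal/mol. The blind forecast of 2.0 kcal/mol for the gap by which the 3-fluorophenyl member would lie below the other, both barriers taken in electronic energy above the separated molecules at ωB97M-V/def2-TZVP//B3LYP-D3(BJ)/def2-SVP in the gas phase, came out 2.4 kcal/mol too small. With the group changed on C3, the barrier in electronic energy above the separated molecules at ωB97M-V/def2-TZVP//B3LYP-D3(BJ)/def2-SVP in the gas phase of the 3-fluorophenyl member lies 4.4 kcal/mol below that of the cyclopropyl member. For comparison, the barrier in electronic energy above the separated molecules at B3LYP-D3(BJ)/def2-SVP in the gas phase for the 3-fluorophenyl member, 4.0 kcal/mol, is lower than that for the cyclopropyl member, 8.1 kcal/mol.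

For the transition states, the bond orders are of Wiberg's kind, in the IAO basis and the charges are IAO charges, at B3LYP-D3(BJ)/def2-SVP. The optimised structures show lengths of 2.11 Å for C7-C1 and 2.34 Å for O6-C3 at the transition state of the cyclopropyl member, and lengths of 2.11 Å for C7-C1 and 2.46 Å for O6-C3 at the transition state of the 3-fluorophenyl member. The bond on the changed carbon is O6-C3. O6-C3 at the transition state of the cyclopropyl member, 2.34 Å, is shorter than that bond at the transition state of the 3-fluorophenyl member, 2.46 Å. The bond at the methylene end is C7-C1. The two members are about the same in the C7-C1 distance, the charge on C7, the charge on O6 and the charge on C1, all at the transition state. At the transition state of the cyclopropyl member, O6-C3 is less advanced than C7-C1, and at the transition state of the 3-fluorophenyl member, O6-C3 is less advanced than C7-C1. The transition state is early in both members. On C3 itself, the charge on C3 at the transition state of the 3-fluorophenyl member, -0.08 e, is more negative than that at the transition state of the cyclopropyl member, -0.05 e. At the end of the step, the reaction energy in electronic energy between the separate, relaxed molecules of the two sides at ωB97M-V/def2-TZVP//B3LYP-D3(BJ)/def2-SVP in the gas phase for the cyclopropyl member, -37.3 kcal/mol, is lower than that for the 3-fluorophenyl member, -36.0 kcal/mol.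

Which O6-C3 distance goes with the lower barrier in this pair?

In this pair the lower barrier in electronic energy above the separated molecules at ωB97M-V/def2-TZVP//B3LYP-D3(BJ)/def2-SVP in the gas phase goes with the longer O6-C3 distance at the transition state.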